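In `COC(=O)[C@@H]1[C@@H](OC)[C@H:4]2[N:7]=[N:6][C@:2]1(C)[N:1]=[N:8]2>>COC(=O)[C@@H]1[C@@H](OC)[CH:4]=[N:7][N:6]=[C:2]1C.[N:8]#[N:1]`, C2-N1 and N8-C4 have to break, and no two atoms that were apart get a new bond.

The step drawn here, read from left to right, is a retro-Diels-Alder loss of dinitrogen from the bicyclic adduct of an azine and an alkene.

What do you have on the left? One molecule, a bicycle with C2 and C4 as its bridgeheads. Three bridges of two atoms each run between them: N1 and N8, double-bonded to each other; N6 and N7, also double-bonded to each other; and a pair of saturated carbons, one carrying the ester group and the other the methoxy group.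

What do you have on the right? Two molecules. One is dinitrogen, made of N1 and N8. The other is a single six-membered ring with two neighbouring nitrogens and four carbons.

And the bonds that change without breaking? C2-N6 rises to a double bond, and C4-N7 rises to a double bond. N1-N8 rises to a triple bond, and N7-N6 drops to a single bond.

What sits at the reacting atoms? On the left, C2 and C4 are both stereocentres; on the right, neither is. C2 carries a methyl group, and C4 carries a hydrogen. C2 is bonded to the carbon with the ester group, and C4 is bonded to the carbon with the methoxy group.

Reaction energies are differences between the separate, relaxed molecules of the two sides; all energies are electronic energies in the gas phase; both levels are run on one set of geometries, from B3LYP-D3(BJ)/def2-SVP.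

From B3LYP-D3(BJ)/def2-SVP to B3LYP-D3(BJ)/def2-TZVP this step's reaction energy goes from -33.2 kcal/mol to -38.9 kcal/mol; the shift is -5.7 kcal/mol.

Among the 538 steps counted for this class, the median shift is -5.9 kcal/mol, with eight of ten between -6.4 kcal/mol and -5.3 kcal/mol; among those counted, this step lies inside that span.

As to a further step of the class, its reaction energy at B3LYP-D3(BJ)/def2-SVP less 5.9 kcal/mol stands for the one at B3LYP-D3(BJ)/def2-TZVP; the margin is 0.6 kcal/mol, as far as that span reaches from the median; the margin is on the shift between the two levels alone, not on how accurate either level is.

For this step the rule yields -33.2 kcal/mol less 5.9 kcal/mol, that is -39.1 kcal/mol, against -38.9 kcal/mol at B3LYP-D3(BJ)/def2-TZVP; 0.2 kcal/mol apart, inside the margin.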